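In `O=[C:2]=[CH:6]/[CH:3]=[CH:5]\[CH:9]=[CH:8]\OC(F)(F)F>>O=[C:2]1[CH:6]=[CH:3][CH:5]=[CH:9][C@H:8]1OC(F)(F)F`, a ketene carbon, C2, stands at one end of an open chain, and C8, a carbon bearing a trifluoromethoxy group, stands at the other.

The step drawn here, read from left to right, is a six-electron ring closure of a dienylketene to a cyclohexa-2,4-dienone.

What exactly sits at these two ends? C2 carries a doubly bonded oxygen and is doubly bonded to C6; it bears no hydrogen. C8 bears one hydrogen and is doubly bonded to C9. Its other neighbour is the oxygen of the trifluoromethoxy group, which links it to a carbon with three fluorines.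

Which bonds change? Along the chain, C2-C6, C3-C5 and C9-C8 are drawn double, and C6-C3 and C5-C9 are drawn single. C2-C8 forms. C2-C6, C3-C5 and C9-C8 each drops to a single bond, while C6-C3 and C5-C9 each rises to a double bond.

What is new in the product? In `O=[C:2]1[CH:6]=[CH:3][CH:5]=[CH:9][C@H:8]1OC(F)(F)F`, a six-membered ring of carbon atoms has closed. C2 is now a ring ketone carbon, and C8 now has four single bonds, one of them to C2, and is a stereocentre.

The geometries come from B3LYP-D3(BJ)/def2-SVP; the barriers, electronic energies in the gas phase, count from the minimum at the reactant end of the path. +1.5 kcal/mol: by so much this step's barrier moves from B3LYP-D3(BJ)/def2-SVP, 7.3 kcal/mol, to B3LYP-D3(BJ)/def2-TZVP, 8.8 kcal/mol. The 62 steps of its class computed alike show +1.0 kcal/mol in the median for that change, eight of ten between +0.8 kcal/mol and +1.2 kcal/mol: this step lies over the upper end of that span. What to allow for on a next step of this class computed alike: 0.2 kcal/mol around the barrier at B3LYP-D3(BJ)/def2-SVP with the class's median added, as in eight of ten or more of these steps. With nothing added this step's barriers at B3LYP-D3(BJ)/def2-SVP and at B3LYP-D3(BJ)/def2-TZVP lie 1.5 kcal/mol apart; once the median is added the distance is 0.5 kcal/mol (the sum: 8.3 kcal/mol): outside the allowance. This step is one of the 62 steps counted.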